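`c12c([nH:2][c:1]([n:7]1)[NH:3][C:4]([CH2:6][CH2:9]C)=[O:5])c(cc(-c1cncc(F)c1)c2)-c1ncccn1`

The bond C4-N3 is the part that moves, and your question is what it takes to turn it. Here is the molecule: `c12c([nH:2][c:1]([n:7]1)[NH:3][C:4]([CH2:6][CH2:9]C)=[O:5])c(cc(-c1cncc(F)c1)c2)-c1ncccn1`

C4 is the carbonyl carbon of a butanoyl chain. N3 carries H3 and joins C1, a carbon of the imidazole ring of a benzimidazole, and the benzene ring of that unit bears a pyrimidine ring and a fluoropyridine ring. The motion is a turn around the bond from carbon to nitrogen of an N-aryl amide. C1 and H3 trade places: C1 is on the side of O5 at the start, H3 at the end. The neural network potential OrbMol v2 provided the energies and coordinates.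

A forecaster saw only the drawing and the motion, and took the start for the usual secondary amide, made unusually stable by a contact from the ring hydrogen H2 to O5 and by an acylamino unit lying flat against the benzimidazole. Turning about C4-N3, the forecaster reasoned, broke both the sharing of electrons between nitrogen and carbonyl and that hydrogen bond. N3 already gave electron density to the electron-poor ring carbon C1, which seemed to weaken the amide link and put the intrinsic barrier below that of a simple alkyl amide. Losing the hydrogen bond then added a further cost, kept strong by the gas phase. At the end, the forecaster pictured the heteroaryl group pressed against C6, with its ring twisting somewhat and only weak contacts between ring nitrogens and alkyl hydrogens in compensation. At the transition state, N3 was expected to pyramidalise while the axis lost its partial double-bond character and stretched.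

Now for what the calculation found. Numbers mean gas-phase electronic energy, counted from the starting minimum. The molecule makes a climb of 18.8 kcal/mol to the saddle point. A single starting conformer lies behind the barrier. The guess of 18.0 kcal/mol for the barrier came out 0.8 kcal/mol too low. The end lies 6.2 kcal/mol above the start, leaving a barrier of 12.6 kcal/mol for the way back. The guess of 7.0 kcal/mol for end minus start was 0.8 kcal/mol too high. The potential approximates ωB97M-V/def2-TZVPD.

Turn now to the geometry. At the saddle point C4-N3 reads 1.46 Å; it is 1.37 Å at the start and 1.39 Å at the end. On the axis at the saddle point the forecaster gave 1.44 Å, which is 0.02 Å too short. At the saddle point the angle sum at N3 comes to about 340°; it is 360° at the start and 359° at the end. Just one of the two paths over the top was followed. At the start the dihedral angle O5-C4-N3-H3 is about 180°, at the saddle point 66°, at the end about 10°. The torsion angle O5-C4-N3-C1 passes from about 0° at the start to -65° at the transition state and to about 175° at the end. At the saddle point C1 and H3 straddle the carbonyl plane and lean toward O5. The distance H2···O5 is 3.0 Å in the transition structure, against 2.1 Å at the start and 4.3 Å at the end. Now look along the chain. The group joined through C6-C4 turns as well: at the start the torsion angle C9-C6-C4-O5 is about -40°, at the transition state 1°, at the end about 80°. At the start C4-C6 is 1.51 Å, at the saddle point 1.50 Å, at the end 1.51 Å. The twist about N3-C1 (zero when flat) reads about 25° at the transition state, against about 0° at the start and about 35° at the end.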